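`COC(=O)C[N+:4](=[CH2:3])[O-:8].C1C[CH:9]=[CH:1]1`

Notes to self: one saddle point, many barrier numbers, so keep them apart. Start with the structures. C3 is a methylene end, double-bonded to N4. N4 bears the formal positive charge and carries O8, which bears the formal negative charge, plus a methylene that leads to the ester group. C1 and C9 are the two alkene carbons of a four-membered ring, each with one hydrogen and a ring methylene beside it. The step as drawn is `COC(=O)C[N+:4](=[CH2:3])[O-:8].C1C[CH:9]=[CH:1]1>>COC(=O)C[N:4]1[CH2:3][C@@H:1]2CC[C@@H:9]2[O:8]1`. The step drawn here, read from left to right, is a 1,3-dipolar cycloaddition of a nitrone to an alkene. Two bonds form, C3-C1 and O8-C9, and the new five-membered ring runs through N4, C3, C1, C9 and O8. C3-N4 drops to a single bond, and C1-C9 drops to a single bond. How high is the climb to the saddle point, in which kind of energy, and counted from which zero?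

Convention for these notes: here the level is ωB97M-V/def2-TZVP//B3LYP-D3(BJ)/def2-SVP in the gas phase, energies are told in electronic energy and a barrier is measured from the separated molecules, save where something else is named. This step's numbers are for its endo transition state, which lies above the exo one. The saddle point stands at a 13.0 kcal/mol barrier at ωB97M-V/def2-TZVP//B3LYP-D3(BJ)/def2-SVP in the gas phase, in electronic energy, above the separated molecules. Next in line comes a 14.3 kcal/mol barrier at ωB97M-V/def2-TZVP//B3LYP-D3(BJ)/def2-SVP in the gas phase, in electronic energy with zero-point energy, above the separated molecules.

The enthalpy of activation is the enthalpy of the transition state minus the enthalpy of the starting point of the count. For this saddle point the calculation finds a 13.7 kcal/mol barrier at ωB97M-V/def2-TZVP//B3LYP-D3(BJ)/def2-SVP in the gas phase, in enthalpy, above the separated molecules. The next entry is a 26.2 kcal/mol barrier at ωB97M-V/def2-TZVP//B3LYP-D3(BJ)/def2-SVP in the gas phase, in free energy (harmonic, 1 atm), above the separated molecules. Treating the low modes after Grimme gives a 26.8 kcal/mol barrier at ωB97M-V/def2-TZVP//B3LYP-D3(BJ)/def2-SVP in the gas phase, in free energy (low modes after Grimme, 1 atm), above the separated molecules. Now the standard state: the harmonic treatment gives a 24.3 kcal/mol barrier at ωB97M-V/def2-TZVP//B3LYP-D3(BJ)/def2-SVP in the gas phase, in free energy (harmonic, 1 M), above the separated molecules. The Grimme treatment gives a 24.9 kcal/mol barrier at ωB97M-V/def2-TZVP//B3LYP-D3(BJ)/def2-SVP in the gas phase, in free energy (low modes after Grimme, 1 M), above the separated molecules.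

Where does the count begin? Two partners offer two zeros: the separated molecules and the complex that they form. Starting from the complex, the same saddle point stands at a 15.2 kcal/mol barrier at ωB97M-V/def2-TZVP//B3LYP-D3(BJ)/def2-SVP in the gas phase, in electronic energy, above the complex of the two partners. In free energy, that zero gives an 18.7 kcal/mol barrier at ωB97M-V/def2-TZVP//B3LYP-D3(BJ)/def2-SVP in the gas phase, in free energy (harmonic, 1 atm), above the complex of the two partners. And how far apart do the two zeros lie at the geometry level? Counted from the complex of the two partners the barrier in electronic energy at B3LYP-D3(BJ)/def2-SVP in the gas phase is 4.6 kcal/mol higher than counted from the separated molecules. One caution: in a basis of this size each partner borrows the other's basis functions once the two are close, which lowers the complex and the transition state by a few kcal/mol against the separated molecules (basis-set superposition).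

Where does the step lead? It ends in the fused bicycle `COC(=O)CN1C[C@@H]2CC[C@@H]2O1`. The step has a reaction energy of -35.3 kcal/mol at B3LYP-D3(BJ)/def2-SVP in the gas phase, in electronic energy, between the minima at the two ends of the path. The path has a reaction energy of -39.7 kcal/mol at ωB97M-V/def2-TZVP//B3LYP-D3(BJ)/def2-SVP in the gas phase, in electronic energy, between the minima at the two ends of the path.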